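What does this amine do when it splits in two, and what barrier does the step carry?

Begin with what sits on the nitrogen in the reaction as drawn, `C[O:9][CH2:6][N:1](C)[CH2:4]O>>C[N:1]=[CH2:6].C[O:9][CH2:4]O`: N1 carries a methyl group and two methylene carbons, C4 and C6. A carbon-oxygen bond forms, a carbon-nitrogen bond breaks, a carbon-oxygen bond breaks and a carbon-nitrogen single bond becomes a double bond: this pattern the step shares with the other members of its class, steps that start from one molecule, all from two public data sets, all recomputed at one level. For the class it counts which bonds change and which of them share an atom, nothing else in the molecule; no member has more than 10 non-hydrogen atoms.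

The reactant `C[O:9][CH2:6][N:1](C)[CH2:4]O` is a tertiary amine with no ring. C4 bears a hydroxyl group. C6 bears O9, and O9 carries a methyl group, which gives a methoxy group on that carbon. Between C4 and O9 stand N1 and C6 as drawn. Oxygen O9 changes its carbon partner in this step: C6-O9 breaks and C4-O9 forms. C4-N1 breaks in the same step, and C4 leaves the nitrogen. At the saddle point, C4, N1, C6 and O9 form a ring of four atoms. Two molecules come out of the step. One is `[CH2:6]=[N:1]C`, an imine in which C6-N1 rises to a double bond and N1 bears the methyl group. The other is `C[O:9][CH2:4]O`, methoxymethanol, in which C4 bears the hydroxyl group and the methoxy oxygen O9.

Both barriers count from the minimum at the reactant end of the path, at B3LYP-D3(BJ)/def2-SVP in the gas phase, with geometries and harmonic frequencies of that level; in this class one molecule passes through the saddle point. Vibrations keep half a quantum each even at absolute zero: the zero-point energy; its change on the way to the saddle point goes into the barrier. This step's barrier goes from 87.7 kcal/mol in electronic energy to 83.4 kcal/mol with zero-point energy: by -4.3 kcal/mol. 134 steps of the class are counted: their median correction is -3.2 kcal/mol, and four of five run from -4.0 kcal/mol to -2.3 kcal/mol; this step's correction lies under that range. On a further step of the class take 3.2 kcal/mol off the electronic barrier and keep a margin of 0.9 kcal/mol: that held in at least four of five counted steps. Here: 84.5 kcal/mol with the median correction, 83.4 kcal/mol by the calculation: 1.1 kcal/mol apart, outside the margin.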